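Start with what each reacting atom carries, and take the drawing as it stands: `CO[B:1](OC)[CH2:7]/[CH:4]=[CH:5]\C.FC[CH:6]=[O:9]>>CO[B:1](OC)[O:9][C@H:6](CF)[C@H:5](C)[CH:4]=[CH2:7]`. The step drawn here, read from left to right, is an allylboration of an aldehyde. What do you have on the left? The boron atom B1 carries two methoxy groups and the methylene carbon C7. C7 is joined to C4, and C4 is double-bonded to C5. C4 and C5 each bear one hydrogen, and C5 also bears a methyl group. The drawing places C7 and that methyl group on the same side of the double bond. And the other molecule? Its carbonyl carbon C6 bears one hydrogen and a fluoromethyl group, and it is double-bonded to the oxygen O9, which bears nothing else.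

Which bonds must change? Two bonds form: C5-C6 joins the methyl-bearing carbon to the carbonyl carbon, and B1-O9 joins boron to the carbonyl oxygen. One bond breaks: C7-B1 is lost. Three bonds change their order: C4-C7 rises to a double bond, C5-C4 drops to a single bond, and O9-C6 drops to a single bond. What do the reacting atoms look like at the saddle point? There B1, C7, C4, C5, C6 and O9 form a ring of six atoms, in the shape of a boat. And what is new in the product? Boron now bears three oxygen atoms, C7 has become a methylene end, and the new bond C5-C6 links the carbon with the methyl group to the carbon with the fluoromethyl group.

Geometries from B3LYP-D3(BJ)/def2-SVP; on them electronic energies in the gas phase, barriers from the separated molecules. This step's barrier is 3.9 kcal/mol at B3LYP-D3(BJ)/def2-SVP and 11.6 kcal/mol at ωB97M-V/def2-TZVP: it moves by +7.7 kcal/mol. That move has a median of +7.0 kcal/mol in its class (70 steps computed alike) and runs from +5.5 kcal/mol to +8.9 kcal/mol in eight of ten: this step lies inside that span. A next step of this class computed alike: its barrier at B3LYP-D3(BJ)/def2-SVP plus the class's median, give or take 1.9 kcal/mol, is what to expect at ωB97M-V/def2-TZVP: it held in eight of ten or more of these steps. For this step the sum is 10.9 kcal/mol and the barrier at ωB97M-V/def2-TZVP 11.6 kcal/mol: 0.7 kcal/mol apart, within the allowance; with nothing added the two barriers lie 7.7 kcal/mol apart; this step is one of the 70 steps counted.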